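`COC(=O)[C:5](C(=O)OC)=[S+:3][O-:8].FC(F)(F)[C:1]#[CH:7]`

Two bonds have to form, C5-C7 and O8-C1, and no bond breaks as drawn in the step we write on the board: `COC(=O)[C:5](C(=O)OC)=[S+:3][O-:8].FC(F)(F)[C:1]#[CH:7]>>COC(=O)[C:5]1(C(=O)OC)[S:3][O:8][C:1](C(F)(F)F)=[CH:7]1`. On the left, C5 carries two ester groups and a double bond to S3, S3 bears a formal positive charge, and O8 on S3 bears the formal negative one. In the alkyne, C1 carries the trifluoromethyl group and C7 carries the hydrogen. C5 bonds to C7, and O8 bonds to C1. C5-S3 drops to a single bond, and C7-C1, triple on the left, stands double on the right. The drawn product holds a ring of five atoms: C5, S3, O8, C1 and C7.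

The step drawn here, read from left to right, is a 1,3-dipolar cycloaddition of a sulfine (a thiocarbonyl oxide) to an alkyne.

At the saddle point the reacting atoms form a ring of five atoms. We locate that saddle point, and the minima on both sides, at B3LYP-D3(BJ)/def2-SVP, and each other level is a single point on those geometries. How high is the barrier at each level, and how far does each level stand from the geometry's own? Before we write any energy on the board: what follows is electronic energy at B3LYP-D3(BJ)/def2-SVP in the gas phase, with each barrier counted from the separated molecules, wherever nothing else is named.

We begin with the level that keeps the basis set of the geometry. With B3LYP-D3(BJ)/def2-SVP as the reference, PBE0-D3(BJ)/def2-SVP//B3LYP-D3(BJ)/def2-SVP moves the barrier, counted from the separated molecules, by no more than 0.9 kcal/mol, in electronic energy in the gas phase: the two values count as about the same. The next level on our list changes both functional and basis set. With B3LYP-D3(BJ)/def2-SVP as the reference, ωB97X-D/6-311+G(d,p)//B3LYP-D3(BJ)/def2-SVP gives a barrier, counted from the separated molecules, that is 8.7 kcal/mol higher, in electronic energy in the gas phase. The last one keeps that functional and changes the basis set again. With B3LYP-D3(BJ)/def2-SVP as the reference, ωB97X-D/def2-TZVP//B3LYP-D3(BJ)/def2-SVP gives a barrier, counted from the separated molecules, that is 14.4 kcal/mol higher, in electronic energy in the gas phase.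

Now the barriers themselves, in the same order. For the geometry's own level, the calculation gives a barrier of 10.8 kcal/mol above the separated molecules, in electronic energy at B3LYP-D3(BJ)/def2-SVP in the gas phase. Next comes a barrier of 9.9 kcal/mol above the separated molecules, in electronic energy at PBE0-D3(BJ)/def2-SVP//B3LYP-D3(BJ)/def2-SVP in the gas phase. Then we write down a barrier of 19.5 kcal/mol above the separated molecules, in electronic energy at ωB97X-D/6-311+G(d,p)//B3LYP-D3(BJ)/def2-SVP in the gas phase. The last entry is a barrier of 25.2 kcal/mol above the separated molecules, in electronic energy at ωB97X-D/def2-TZVP//B3LYP-D3(BJ)/def2-SVP in the gas phase.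

What do the same levels give for the far end of the path, the drawn ring against the separated reactants? We start again from the geometry's own level, with a -68.0 kcal/mol reaction energy between the separate, relaxed molecules of the two sides, in electronic energy at B3LYP-D3(BJ)/def2-SVP in the gas phase. Next comes a -75.7 kcal/mol reaction energy between the separate, relaxed molecules of the two sides, in electronic energy at PBE0-D3(BJ)/def2-SVP//B3LYP-D3(BJ)/def2-SVP in the gas phase. Then we write down a -64.5 kcal/mol reaction energy between the separate, relaxed molecules of the two sides, in electronic energy at ωB97X-D/6-311+G(d,p)//B3LYP-D3(BJ)/def2-SVP in the gas phase. The last entry is a -54.4 kcal/mol reaction energy between the separate, relaxed molecules of the two sides, in electronic energy at ωB97X-D/def2-TZVP//B3LYP-D3(BJ)/def2-SVP in the gas phase.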